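`CO[C:1](=O)[C@:4]1(C)[CH:3]=[CH:2][CH:7]=[C:9]1COC(C)=O`

Look at the ring as drawn. It has five carbons, and C4 is the only saturated one. C4 carries a methyl group and the ester group, which is joined to the ring through its carbon C1. On one side of C4 sits C9, which bears an acetoxymethyl group. On the other side sits C3, which bears one hydrogen. The remaining two ring carbons, C2 and C7, carry one hydrogen each.

The reaction as drawn is `CO[C:1](=O)[C@:4]1(C)[CH:3]=[CH:2][CH:7]=[C:9]1COC(C)=O>>CO[C:1](=O)[C@H:3]1[C:4](C)=[C:9](COC(C)=O)[CH:7]=[CH:2]1`.

The step drawn here, read from left to right, is a [1,5]-sigmatropic shift of an acyl group around a cyclopentadiene ring.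

The ester carbon moves from C4 to its neighbour C3: C1-C4 breaks and C1-C3 forms. The ring double bonds shift with it. C3-C2 drops to a single bond, and C2-C7 rises to a double bond. C7-C9 drops to a single bond, and C4-C9 rises to a double bond. In the product, C3 holds the ester group and one hydrogen. C4 keeps its methyl group and C9 keeps its acetoxymethyl group, and those two carbons are now joined by a double bond.

What should such a shift cost? The forecaster reasoned that the carbonyl of the moving group could accept electron density from the end of the diene. It expected this to lower the barrier. The forecaster judged the methyl and acetoxymethyl groups to be bystanders. Which way should the energy go? The forecaster reasoned that the step should run downhill. It thought the loss of the quaternary centre at C4 would help. It expected the product diene, with substituents on both C4 and C9, to be the better stabilised one.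

Now for the calculation. What follows is electronic energy at ωB97M-V/def2-TZVP on geometries from B3LYP-D3(BJ)/def2-SVP in the gas phase wherever nothing else is named, with each barrier counted from the reactant at its lowest located minimum. For this shift the calculation shows a barrier in electronic energy above the reactant at its lowest located minimum at ωB97M-V/def2-TZVP//B3LYP-D3(BJ)/def2-SVP in the gas phase that comes to 29.1 kcal/mol. The blind forecast of 26.0 kcal/mol for the barrier in electronic energy above the reactant at its lowest located minimum at ωB97M-V/def2-TZVP//B3LYP-D3(BJ)/def2-SVP in the gas phase lies 3.1 kcal/mol under the calculated value.

From where is that barrier counted? The path of this step begins at a reactant minimum of its own, and that minimum can serve as a zero as well. From that zero the climb comes out as a barrier in electronic energy above the minimum at the reactant end of the path at ωB97M-V/def2-TZVP//B3LYP-D3(BJ)/def2-SVP in the gas phase that comes to 29.1 kcal/mol.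

Next comes the level of theory, with the structures themselves left untouched. On the geometries optimised at B3LYP-D3(BJ)/def2-SVP, the saddle point's and those of the minima on both sides, the barrier in electronic energy above the reactant at its lowest located minimum in the gas phase comes to 27.4 kcal/mol at B3LYP-D3(BJ)/def2-SVP, 27.3 kcal/mol at B3LYP/6-31G(d), 28.1 kcal/mol at B3LYP-D3(BJ)/def2-TZVP, 26.4 kcal/mol at PBE0-D3(BJ)/def2-TZVP and 29.1 kcal/mol at ωB97M-V/def2-TZVP. Two of these levels can also be set directly against the level that made the geometries. In electronic energy in the gas phase, the change from B3LYP-D3(BJ)/def2-SVP to B3LYP/6-31G(d)//B3LYP-D3(BJ)/def2-SVP moves the barrier, counted from the reactant at its lowest located minimum, by 0.1 kcal/mol, which counts as about the same. In electronic energy in the gas phase, the change from B3LYP-D3(BJ)/def2-SVP to B3LYP-D3(BJ)/def2-TZVP//B3LYP-D3(BJ)/def2-SVP moves the barrier, counted from the reactant at its lowest located minimum, by 0.7 kcal/mol, which counts as about the same.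

Last comes where the step leads, which is the diene with the ester group on C3. The path ends with a reaction energy in electronic energy between the minima at the two ends of the path at ωB97M-V/def2-TZVP//B3LYP-D3(BJ)/def2-SVP in the gas phase that comes to 0.2 kcal/mol. The path also has a reaction energy in electronic energy between the minima at the two ends of the path at B3LYP-D3(BJ)/def2-SVP in the gas phase that comes to 0.4 kcal/mol. The two sides show a reaction energy in electronic energy between the separate, relaxed molecules of the two sides at ωB97M-V/def2-TZVP//B3LYP-D3(BJ)/def2-SVP in the gas phase that comes to -0.9 kcal/mol. For the end of the step, the blind forecast of -4.0 kcal/mol for the reaction energy in electronic energy between the separate, relaxed molecules of the two sides at ωB97M-V/def2-TZVP//B3LYP-D3(BJ)/def2-SVP in the gas phase lies 3.1 kcal/mol under the calculated value.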